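Start with the bonds you have to make and break, and read them from the drawn reaction: `[cH:7]1[cH:11][n:5][n:1][cH:6][n:8]1.CC(C)C(=O)[CH:2]=[CH2:10]>>CC(C)C(=O)[C@@H:2]1[C@H:11]2[CH:7]=[N:8][C@H:6]([N:1]=[N:5]2)[CH2:10]1`. As drawn, from left to right, this step is a Diels-Alder reaction of an azine with an alkene. Which bonds are new on the product side? C11-C2 forms, and C6-C10 forms. Which are gone? None; the remaining changes in the drawing are changes of bond order. Now, what are the two starting molecules? The one on the left is a six-membered ring of three carbons and three nitrogens, running C7, C11, N5, N1, C6, N8, with one hydrogen on each carbon. The one on the right is a ketone: its carbonyl carbon carries an isopropyl group and a vinyl group, attached through C2. What sits at the atoms that bond? C2 bears the carbonyl carbon and one hydrogen, and C10 is a methylene end. C11 has N5 and C7 as neighbours, and C6 stands between N1 and N8. In the product, C2-C10 drops to a single bond. So do C11-N5, C7-C11, N1-C6 and C6-N8. N5-N1 rises to a double bond, and C7-N8 rises to a double bond. What do you get? One bicyclic molecule with C11 and C6 as bridgeheads, joined by three two-atom bridges: N5 and N1, C7 and N8, C2 and C10, with the ketone on C2. Electronic energies in the gas phase are used throughout; a reaction energy is the difference between the separate, relaxed molecules of the two sides; the geometries come from B3LYP-D3(BJ)/def2-SVP and stay the same at both levels. From M06-2X/def2-TZVP to ωB97M-V/def2-TZVP this step's reaction energy goes from -15.9 kcal/mol to -18.5 kcal/mol; that is a shift of -2.6 kcal/mol. In this class, with 586 steps counted, the median shift is -3.1 kcal/mol and eight of ten fall between -3.7 kcal/mol and -2.6 kcal/mol; this step is among those counted and lies at the upper end of that span. Given a further step of the class, the class's rule gives its reaction energy at ωB97M-V/def2-TZVP as the one at M06-2X/def2-TZVP less 3.1 kcal/mol, give or take 0.6 kcal/mol, that span's farthest reach from its median; the margin is on the shift between the two levels alone, not on how accurate either level is. This step by the rule: -15.9 kcal/mol less 3.1 kcal/mol comes to -19.0 kcal/mol; the value computed at ωB97M-V/def2-TZVP is -18.5 kcal/mol; the difference, 0.5 kcal/mol, is inside the margin.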